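`C/[N:1]=[C:5](N)/[C:7](C)=[CH:4]/O>>C[N:1]1[C:5](N)=[C:7](C)[CH:4]1O` is the first reaction of the case discussed here, and `[H]/N=C(NC[CH2:14][OH:3])/[N:11]=[N:13]/[H]>>[H]/N=C(\NC[CH:14]=[O:3])[NH:11][NH2:13]` is the second. Which of the two has the higher barrier, the closure of an amidine enol to a four-membered ring or the passage of two hydrogen atoms from an alcohol end to an azo group, and does the answer stay the same from electronic energy to free energy?

The reactant of the first reaction, `C/[N:1]=[C:5](N)/[C:7](C)=[CH:4]/O`, is an open chain. At its centre stands the amidine carbon C5, which is doubly bonded to N1, carries a free amino group and is singly bonded to C7. N1 bears a methyl group. C7 bears a second methyl group and is doubly bonded to C4. C4 carries one hydrogen atom and a hydroxyl group, and with C7 it makes up an enol. The four named atoms run N1, C5, C7, C4, with a double bond at each end of the run and a single bond in the middle. One bond forms: C4-N1 closes the chain. Around it the drawn bond pattern shifts. C5-N1 drops to a single bond, C5-C7 rises to a double bond, and C7-C4 drops to a single bond. At the saddle point the reacting atoms form a ring of four atoms. The product `C[N:1]1[C:5](N)=[C:7](C)[CH:4]1O` holds a ring of four atoms, N1, C5, C7 and C4, that the reactant lacks. In it N1 is a tertiary amine nitrogen with its methyl group. C4 is a saturated carbon that carries the hydroxyl group and a hydrogen atom. The amino group and the methyl group stand on the two ends of the ring's double bond. No bond breaks, and every hydrogen atom stays on the atom that held it.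

The reactant of the second reaction, `[H]/N=C(NC[CH2:14][OH:3])/[N:11]=[N:13]/[H]`, is also an open chain. Its central carbon bears three nitrogen substituents: an imino group, the azo unit of N11 and N13, in which N13 ends in a hydrogen atom, and a secondary amino nitrogen. From the amino nitrogen a two-carbon chain runs to the alcohol end, where C14 carries H14 and another hydrogen atom and is singly bonded to O3, which carries H3. Two bonds form and two break, each of them a bond to hydrogen. C14-H14 breaks and N11-H14 forms; O3-H3 breaks and N13-H3 forms. The two heavy-atom bonds between these sites adjust: C14-O3 rises to a double bond, and N11-N13 drops to a single bond. At the saddle point the reacting atoms form a ring of six atoms. The product `[H]/N=C(\NC[CH:14]=[O:3])[NH:11][NH2:13]` has an aldehyde group where the alcohol stood and a hydrazine unit where the azo group stood. The chain stays open throughout.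

Read side by side, the drawings have several things in common. Each reactant is a single open chain built around a carbon with a carbon-nitrogen double bond and other nitrogen substituents, each carries one hydroxyl group, and in each the changing bonds run round a closed loop of atoms. The differences are several too. The loop counts four atoms in one case and six in the other. The ring closure leaves a new ring in the product and keeps its hydroxyl group; the hydrogen transfer leaves the skeleton untouched and turns its hydroxyl group into a carbonyl group. The ring closure makes a bond between two heavy atoms; the hydrogen transfer makes and unmakes bonds to hydrogen. Among the features by which pairs of reactions are sorted, one or more of the bonds that form or break in the second reaction end at a hydrogen atom, in the first reaction none does; both start from one molecule and end as one.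

The level is ωB97M-V/def2-TZVP on geometries from B3LYP-D3(BJ)/def2-SVP in the gas phase throughout; each barrier is counted from the minimum at the reactant end of the path. Zero-point and thermal terms come from a frequency calculation at B3LYP-D3(BJ)/def2-SVP, at 298.15 K. For the first reaction, in kcal/mol: 37.3 in electronic energy, 36.2 with zero-point energy, 36.0 as an enthalpy, 36.3 as a free energy (harmonic, 1 atm), 36.3 as a free energy (low modes after Grimme, 1 M). The barrier of the second reaction, kind by kind, in kcal/mol: 38.5 (electronic energy), 34.3 (with zero-point energy), 33.6 (enthalpy), 35.0 (free energy, harmonic, 1 atm), 35.1 (free energy, low modes after Grimme, 1 M). From 1 atm to 1 M neither free-energy barrier moves: in each reaction one species becomes one saddle point. The low modes' treatment after Grimme moves the first reaction's barrier by 0.0 and the second's by +0.1 kcal/mol in the last step, apart from the standard state.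

For the hydrogen transfer and the ring closure in turn, zero-point energy shifts the second reaction's barrier by -4.2 and the first reaction's by -1.1 kcal/mol; 3.1 kcal/mol lies between the two steps, and the lower one is the second reaction's. Counted off the drawings, the amidine enol has ten bonds to hydrogen and the azo alcohol eight. In the computed spectra, above 2,500 cm-1 the first reaction has ten modes in the reactant and ten at the saddle point, the second eight and six; in both the first count equals the number of bonds to hydrogen atoms. C14-H14 and O3-H3 are the two bonds to hydrogen that break in the second reaction, and N11-H14 and N13-H3 the two that form. With the stretches of the bonds to hydrogen set apart from the remainder, of the two zero-point steps the modes above 2,500 cm-1 give -0.1 in the first reaction and -9.4 kcal/mol in the second, 9.3 kcal/mol apart, the lower in the second reaction; all other modes together give -1.0 in the first and +5.2 kcal/mol in the second. As in 79 of 100 pairs of this kind, the reaction with a hydrogen among the atoms whose bonds form or break has the lower zero-point step. The modes above 2,500 cm-1 are the stretches of the bonds to hydrogen; in the second reaction the two bonds to hydrogen that break have no such stretch at the saddle point, and these stretches' zero-point energy comes off the barrier. Each reaction can also be placed among reactions of its own ring size. Among closures through a ring of four, the first reaction's zero-point step, -1.1 kcal/mol, lies between the first and the last tenth of the 2,894 reactions from one molecule with no hydrogen among the atoms whose bonds form or break, whose changing bonds close a ring of four: median -1.9, first and last tenth -3.3 and -0.8 kcal/mol. For transfers through a ring of six, the second reaction's zero-point step, -4.2 kcal/mol, lies between the first and the last tenth of the 1,084 reactions from one molecule with a hydrogen among the atoms whose bonds form or break, whose changing bonds close a ring of six: median -3.9, first and last tenth -5.4 and -2.1 kcal/mol. Returning to the opening question on ring closure and hydrogen transfer: in electronic energy the second reaction's barrier is the higher by 1.2 kcal/mol; in free energy (low modes after Grimme, 1 M) the first reaction's is, by 1.2 kcal/mol: the order has turned round.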